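`[H]/N=[C:3](\C)[N:1](N)[C:5](N)=[CH2:7]`

Question: for the shift of the amidine carbon C3 from N1 to C7 in `[H]/N=[C:3](\C)[N:1](N)[C:5](=[CH2:7])N`, what barrier does each level of theory give on one set of optimised structures?

The reacting atoms N1, C3, C7 and C5 form a ring of four atoms at the saddle point. The drawn structures tell what happens inside it. In the reactant `[H]/N=[C:3](\C)[N:1](N)[C:5](N)=[CH2:7]`, N1 carries an amino group, the carbon C3 of the imine unit, and C5. C5 in turn bears an amino group and a double bond to the terminal methylene carbon C7. C3 holds a methyl group and a doubly bonded nitrogen with one hydrogen, and that part stays as drawn on both sides. In the product `[H]/N=[C:3](\C)[CH2:7]/[C:5](N)=[N:1]/N`, C3 is attached to C7. So C3-C7 forms and N1-C3 breaks. N1-C5 rises to a double bond, and C5-C7 drops to a single bond. The whole step is `[H]/N=[C:3](\C)[N:1](N)[C:5](N)=[CH2:7]>>[H]/N=[C:3](\C)[CH2:7]/[C:5](N)=[N:1]/N`. C7, a methylene end in the reactant, becomes the methylene link between C3 and C5, and N1 becomes the doubly bonded nitrogen of a unit that keeps its amino group.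

The saddle point and the minima on both sides of it were optimised at B3LYP-D3(BJ)/def2-SVP in the gas phase. All other levels are single points on these structures. Three things are open. How high is the barrier at the level of the geometries? What do the other levels give for it? What is the reaction energy at each of them?

One convention comes before any energy: barriers are counted from the minimum at the reactant end of the path; unless something else is named they are given in electronic energy, in the gas phase, at B3LYP-D3(BJ)/def2-SVP.

For the barriers, keeping the structures of the saddle point and of the minima on both sides as B3LYP-D3(BJ)/def2-SVP gave them, the barrier in electronic energy above the minimum at the reactant end of the path in the gas phase is 47.0 kcal/mol at B3LYP-D3(BJ)/def2-SVP, 46.5 kcal/mol at B3LYP/def2-SVP, 45.9 kcal/mol at M06-2X/def2-TZVP and 44.1 kcal/mol at ωB97M-V/def2-TZVP.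

Now the reaction energies, in the same order of levels. The level of the geometries yields a reaction energy in electronic energy between the minima at the two ends of the path at B3LYP-D3(BJ)/def2-SVP in the gas phase that comes to -5.1 kcal/mol. With the dispersion term left out, the calculation finds a reaction energy in electronic energy between the minima at the two ends of the path at B3LYP/def2-SVP//B3LYP-D3(BJ)/def2-SVP in the gas phase that comes to -6.2 kcal/mol. The next single point has a reaction energy in electronic energy between the minima at the two ends of the path at M06-2X/def2-TZVP//B3LYP-D3(BJ)/def2-SVP in the gas phase that comes to -7.0 kcal/mol. The remaining one comes out with a reaction energy in electronic energy between the minima at the two ends of the path at ωB97M-V/def2-TZVP//B3LYP-D3(BJ)/def2-SVP in the gas phase that comes to -8.2 kcal/mol.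

What remains is each shift of the barrier against the level of the geometries. As to the dispersion term, at B3LYP-D3(BJ)/def2-SVP, in electronic energy, the D3(BJ) dispersion term moves the barrier, counted from the minimum at the reactant end of the path, by 0.5 kcal/mol, which counts as about the same. Set against B3LYP-D3(BJ)/def2-SVP, M06-2X/def2-TZVP//B3LYP-D3(BJ)/def2-SVP lowers the barrier, counted from the minimum at the reactant end of the path, by 1.1 kcal/mol, both in electronic energy in the gas phase. Set against B3LYP-D3(BJ)/def2-SVP, ωB97M-V/def2-TZVP//B3LYP-D3(BJ)/def2-SVP lowers the barrier, counted from the minimum at the reactant end of the path, by 2.9 kcal/mol, both in electronic energy in the gas phase.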